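What happens to the bonds in this step, and how far does its barrier depend on the kind of calculation?

Let us start from the drawing, `C=[C:4](O[CH:6]=[O:9])[CH:2]=O>>C=[C:4]1O[CH:6]1[O:9][CH:2]=O`. A carbon-carbon bond forms, a carbon-oxygen bond forms, a carbon-carbon bond breaks and a carbon-oxygen double bond becomes a single bond: this step and the other members of its class, steps that start from one molecule, taken from two public data sets and computed anew, share this pattern of bonds. The class takes in which changing bonds share an atom and leaves out all else in a structure; in size the members go up to 10 non-hydrogen atoms.

The reactant is an enal whose inner alkene carbon, C4, carries a formate ester. C4 bears a methylene end through its double bond, the aldehyde carbon C2 and the ester's single-bonded oxygen. That oxygen links C4 to C6, the formate carbon, and C6 bears one hydrogen and the carbonyl oxygen O9. C2 bears one hydrogen and a carbonyl oxygen of its own.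

Now the changes. C4-C2 breaks, which takes the aldehyde group off C4. C2-O9 forms, which places that group on the ester's carbonyl oxygen. C6-O9 drops to a single bond, and C4-C6 forms. At the saddle point, C2, C4, C6 and O9 make up a ring of four atoms.

What is new in the product is a ring of three atoms: C4, C6 and the oxygen between them. C4 now bears the methylene end and two ring bonds, while C6 bears its hydrogen and O9, and O9 carries C2 as a new formate group.

Counted from the minimum at the reactant end of the path: electronic energies, gas phase, geometries from B3LYP-D3(BJ)/def2-SVP throughout. From M06-2X/def2-TZVP to ωB97M-V/def2-TZVP this step's barrier goes from 86.1 kcal/mol to 86.2 kcal/mol: by +0.1 kcal/mol. Of its class 119 steps are computed alike: for them that move has a median of +0.6 kcal/mol, and eight of ten lie between -1.3 kcal/mol and +2.0 kcal/mol: this step lies inside that span. The class moves by +0.6 kcal/mol in the median, by less than its allowance; on a single step the median may help or not; for a next step computed alike expect the barrier at ωB97M-V/def2-TZVP within 1.9 kcal/mol of its barrier at M06-2X/def2-TZVP plus the class's median: of the steps counted, eight of ten or more bear that out. Taken as it is, this step's barrier at M06-2X/def2-TZVP misses the one at ωB97M-V/def2-TZVP by 0.1 kcal/mol; with the median added the sum reads 86.7 kcal/mol and misses by 0.5 kcal/mol: within the allowance; for this one step adding the median widens the miss. This step is one of the 119 steps counted.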